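`C1CC1[C:2]([CH2:7][CH2:8][CH:1]=[CH2:5])=[CH2:4]`

Two single bonds trade places in this rearrangement. C5-C4 forms between the two methylene ends of the diene, and C8-C7 breaks in the middle of the chain that joins them. The drawn structures show the rest. C5-C1 drops to a single bond and C1-C8 rises to a double bond. On the other side C2-C4 drops to a single bond and C7-C2 rises to a double bond. The starting material is `C1CC1[C:2]([CH2:7][CH2:8][CH:1]=[CH2:5])=[CH2:4]` and what comes out is `C1CC1[C:2](=[CH2:7])[CH2:4][CH2:5][CH:1]=[CH2:8]`. Without the labels both read as `C=CCCC(=C)C1CC1`, the same molecule, with the cyclopropyl group still attached to C2. The cyclopropane ring itself takes no part in the list of changing bonds.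

The six reacting carbons, C4, C2, C7, C8, C1 and C5, close up into a ring of six atoms at the transition state, and the shape found here is the boat.

How high is the climb to this saddle point? From which starting point is it counted? And what does the number depend on once the geometry is fixed?

A convention comes before any energy: what follows is electronic energy at ωB97M-V/def2-TZVP on geometries from B3LYP-D3(BJ)/def2-SVP in the gas phase wherever nothing else is named, with each barrier counted from the reactant at its lowest located minimum. For the boat saddle point the calculation gives a barrier of 44.9 kcal/mol in electronic energy above the reactant at its lowest located minimum at ωB97M-V/def2-TZVP//B3LYP-D3(BJ)/def2-SVP in the gas phase.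

The chain of the reactant can settle in several minima, and the one reached by sliding back along the path from the saddle point is a starting point of its own. Counted from there, the calculation gives a barrier of 44.4 kcal/mol in electronic energy above the minimum at the reactant end of the path at ωB97M-V/def2-TZVP//B3LYP-D3(BJ)/def2-SVP in the gas phase.

Next comes the method, with the geometry held as it is. According to the calculations, on this one geometry the barrier in electronic energy above the reactant at its lowest located minimum in the gas phase comes to 38.6 kcal/mol at B3LYP-D3(BJ)/def2-SVP, 41.7 kcal/mol at B3LYP/6-31G(d), 40.1 kcal/mol at PBE0-D3(BJ)/def2-TZVP, 45.4 kcal/mol at ωB97X-D/def2-TZVP and 44.9 kcal/mol at ωB97M-V/def2-TZVP. Each of these can also be set against the level at which the geometry itself was obtained. In the calculation, going from B3LYP-D3(BJ)/def2-SVP to B3LYP/6-31G(d)//B3LYP-D3(BJ)/def2-SVP, in electronic energy in the gas phase, raises the barrier by 3.1 kcal/mol. Likewise, going from B3LYP-D3(BJ)/def2-SVP to PBE0-D3(BJ)/def2-TZVP//B3LYP-D3(BJ)/def2-SVP, in electronic energy in the gas phase, raises the barrier by 1.5 kcal/mol. Finally, as the calculation has it, going from B3LYP-D3(BJ)/def2-SVP to ωB97X-D/def2-TZVP//B3LYP-D3(BJ)/def2-SVP, in electronic energy in the gas phase, raises the barrier by 6.7 kcal/mol.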